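In `CCO[C:1]1=[CH:3]CCCC1` the double bond joins C1 and C3 of a six-membered ring: C1 carries the ethoxy group, while C3 carries one hydrogen. The partner, `[N-:2]=[N+:8]=[O:5]`, is a chain of three atoms with N8 in the middle, N2 at one end and O5 at the other; the formal charges stand on N2 and N8. Two bonds must form, and either end of the chain can go to either alkene carbon. On the ethoxy-bearing carbon at oxygen path, drawn as `[N-:2]=[N+:8]=[O:5].CCO[C:1]1=[CH:3]CCCC1>>CCO[C@:1]12CCCC[C@H:3]1[N:2]=[N:8][O:5]2`, O5-C1 and N2-C3 form. On the ethoxy-bearing carbon at nitrogen path, drawn as `[N-:2]=[N+:8]=[O:5].CCO[C:1]1=[CH:3]CCCC1>>CCO[C@:1]12CCCC[C@H:3]1[O:5][N:8]=[N:2]2`, O5-C3 and N2-C1 form. The products `CCO[C@:1]12CCCC[C@H:3]1[N:2]=[N:8][O:5]2` and `CCO[C@:1]12CCCC[C@H:3]1[O:5][N:8]=[N:2]2` both have a five-membered ring fused to the six-membered one, and they differ in whether O5 or N2 sits on C1.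

From the structures the forecaster reasoned that the ethoxy group would push electron density onto C3 and that C1 could carry positive charge. It reasoned that N2 would be the electrophilic end of the chain and that O5 would take on negative charge once N2 was engaged. The forecaster thought that the bond between C3 and N2 should form first and most strongly, with O5 then closing onto C1. The reverse orientation would place N2 on C1 and O5 on C3, and it would build positive charge on C3 with no heteroatom to support it. The forecaster argued that C1 would also gain from becoming an acetal-like carbon bearing two oxygens. The forecaster expected that the ethoxy-bearing carbon at oxygen path would have the lower barrier by a clear margin.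

The level is ωB97M-V/def2-TZVP//B3LYP-D3(BJ)/def2-SVP in the gas phase, the energies are given in electronic energy and a barrier is counted from the separated molecules, unless something else is named. The blind forecast that the ethoxy-bearing carbon at oxygen path would have the lower barrier holds: the barrier in electronic energy above the separated molecules at ωB97M-V/def2-TZVP//B3LYP-D3(BJ)/def2-SVP in the gas phase on the ethoxy-bearing carbon at oxygen path, 28.7 kcal/mol, is lower than that on the ethoxy-bearing carbon at nitrogen path, 34.0 kcal/mol. On the size of the gap, the blind forecast of 4.0 kcal/mol for the gap by which the ethoxy-bearing carbon at oxygen path would lie below the other, both barriers taken in electronic energy above the separated molecules at ωB97M-V/def2-TZVP//B3LYP-D3(BJ)/def2-SVP in the gas phase, came out 1.3 kcal/mol too small, which counts as a hit.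

Set side by side in the calculation, the barrier in electronic energy above the separated molecules at ωB97M-V/def2-TZVP//B3LYP-D3(BJ)/def2-SVP in the gas phase of the ethoxy-bearing carbon at nitrogen path lies 5.3 kcal/mol above that of the ethoxy-bearing carbon at oxygen path, and the ethoxy-bearing carbon at oxygen path is favoured over the ethoxy-bearing carbon at nitrogen path, of the paths computed.

What do the two saddle points look like? Bond orders are Wiberg bond orders in the IAO basis and charges are IAO charges, at B3LYP-D3(BJ)/def2-SVP. Both hold a ring of five reacting atoms. C1-C3 drops to a single bond on both paths, and O5-N8 drops to a single bond. The optimised structures differ in their forming bonds. One has O5-C1 at 2.24 Å and N2-C3 at 1.98 Å at the transition state of the ethoxy-bearing carbon at oxygen path. Here at the transition state of the ethoxy-bearing carbon at oxygen path, O5-C1 is less advanced than N2-C3, and the transition state of the ethoxy-bearing carbon at oxygen path is early. Turning to the other orientation, the optimised structure shows O5-C3 at 2.04 Å and N2-C1 at 2.05 Å at the transition state of the ethoxy-bearing carbon at nitrogen path, and the transition state of the ethoxy-bearing carbon at nitrogen path is central.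

For the products as drawn, the reaction energy in electronic energy between the separate, relaxed molecules of the two sides at ωB97M-V/def2-TZVP//B3LYP-D3(BJ)/def2-SVP in the gas phase on the ethoxy-bearing carbon at nitrogen path, -10.3 kcal/mol, is higher than that on the ethoxy-bearing carbon at oxygen path, -15.3 kcal/mol. As a second reading of the two saddle points, the barrier in electronic energy above the separated molecules at B3LYP-D3(BJ)/def2-SVP in the gas phase on the ethoxy-bearing carbon at nitrogen path, 28.7 kcal/mol, is higher than that on the ethoxy-bearing carbon at oxygen path, 22.6 kcal/mol.

The distribution of charge remains to be compared. The alkene carbons carry a charge of 0.26 e on C1 at the transition state of the ethoxy-bearing carbon at oxygen path and a charge of -0.16 e on C3. Their counterparts are a charge of 0.22 e on C1 at the transition state of the ethoxy-bearing carbon at nitrogen path and a charge of -0.10 e on C3. At the chain's nitrogen end, the charge on N2 at the transition state of the ethoxy-bearing carbon at oxygen path, -0.18 e, is more positive than that at the transition state of the ethoxy-bearing carbon at nitrogen path, -0.21 e. At its oxygen end, the charge on O5 at the transition state of the ethoxy-bearing carbon at nitrogen path, -0.31 e, is more positive than that at the transition state of the ethoxy-bearing carbon at oxygen path, -0.38 e.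

Does the charge on O5 go along with the barrier in this pair?

In this pair the lower barrier in electronic energy above the separated molecules at ωB97M-V/def2-TZVP//B3LYP-D3(BJ)/def2-SVP in the gas phase goes with the more negative charge on O5 at the transition state.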